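What does this step cost, and how far must its breaking bond stretch? Look at the reaction as drawn: `FC(F)(F)[C:9]1=[CH:8][C@H:3](Oc2ccccc2)[O:6]1>>FC(F)(F)[C:9](/[CH:8]=[CH:3]/Oc1ccccc1)=[O:6]`. As drawn, from left to right, this step is a four-electron ring opening of a 2H-oxete.

Read the left side with me. The reactant is a four-membered ring holding one oxygen and three carbons. O6 is bonded to C9 and to C3. C9 carries the trifluoromethyl group and is drawn double to C8. C3 carries the phenoxy group and a hydrogen. Now the right side: the ring is gone, O6 is a carbonyl oxygen on C9, and C8 is drawn double to C3. What has to change? One bond breaks, O6-C3, and no new bond forms. O6-C9 rises to a double bond, C8-C3 rises to a double bond, and C9-C8 drops to a single bond.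

You will need two measures here: the charges are IAO charges and the bond orders are of Wiberg's kind, in the IAO basis, at B3LYP-D3(BJ)/def2-SVP.

So what is open? How long is O6-C3 at the transition state, and how far has it come? Where do the bonds around it stand? Which end of the breaking bond takes up charge?

Take the length. You begin with O6-C3 at 1.51 Å at the reactant end of the path; next comes O6-C3 at 1.99 Å at the transition state. The bond itself carries O6-C3 with a bond order of 0.43. O6-C3 has made 52% of its change in bond order. And its neighbours? Alongside it stand O6-C9 with a bond order of 1.31, C8-C3 with a bond order of 1.12 and C9-C8 with a bond order of 1.55. Where does that place the saddle point between the two ends? This is a central transition state, and along the path the bonds change in one stage.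

Now the two atoms of the breaking bond. You start from O6 with a charge of -0.40 e at the reactant end of the path and C3 with a charge of 0.29 e. Next come O6 with a charge of -0.47 e at the transition state and C3 with a charge of 0.27 e.

Only now turn to the energy, and to the terms it comes in: the level is ωB97M-V/def2-TZVP//B3LYP-D3(BJ)/def2-SVP in the gas phase, the energies are given in electronic energy and a barrier is counted from the minimum at the reactant end of the path, unless something else is named. How high is the climb? This step costs a 12.1 kcal/mol barrier in electronic energy above the minimum at the reactant end of the path at ωB97M-V/def2-TZVP//B3LYP-D3(BJ)/def2-SVP in the gas phase. And where does it end? The path finishes with a reaction energy that comes to -26.2 kcal/mol in electronic energy between the minima at the two ends of the path at ωB97M-V/def2-TZVP//B3LYP-D3(BJ)/def2-SVP in the gas phase.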